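`C=[C:1](/[N:3]=[CH:5]/N)[O:4]C`

Four atoms make the ring at the saddle point: C1, N3, C5 and O4. I start there and read the rest from the drawing.

The reactant is `C=[C:1](/[N:3]=[CH:5]/N)[O:4]C`. C1 carries a methylene end, the methoxy oxygen O4 and the nitrogen N3. N3 is doubly bonded to C5, and C5 holds an amino group. The product is `C=[C:1]=[N:3][CH:5](N)[O:4]C`. The methoxy group now sits on C5. So the oxygen has moved from one neighbour of N3 to the other.

I go through the bonds one by one. C5-O4 forms. C1-O4 breaks. C5-N3 drops to a single bond. C1-N3 rises to a double bond. That leaves C1 with two double bonds, one to the methylene end and one to N3. C5 ends with four single bonds, to nitrogen N3, to the amino group, to O4 and to a hydrogen.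

One bond made, one bond broken, and two bonds that change their order, all within the four reacting atoms. That much I can read from the structures. The saddle point and the minima on both sides were optimised at B3LYP-D3(BJ)/def2-SVP. The other levels are single points on those geometries.

Now the open questions. How high is the barrier for this methoxy shift at the level of the geometries? What do the other two levels give for it? What does the step cost between its two end minima? How far does each of the other levels differ from the first?

I fix the convention: what follows is electronic energy at B3LYP-D3(BJ)/def2-SVP in the gas phase wherever nothing else is named, with each barrier counted from the minimum at the reactant end of the path.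

For the barrier, on the geometries optimised at B3LYP-D3(BJ)/def2-SVP, the saddle point's and those of the minima on both sides, the barrier in electronic energy above the minimum at the reactant end of the path in the gas phase comes to 61.5 kcal/mol at B3LYP-D3(BJ)/def2-SVP, 64.3 kcal/mol at M06-2X/def2-TZVP and 60.4 kcal/mol at ωB97M-V/def2-TZVP.

Next the energy between the ends. The geometries' own level yields a 24.5 kcal/mol reaction energy in electronic energy between the minima at the two ends of the path at B3LYP-D3(BJ)/def2-SVP in the gas phase. The second level comes out with a 21.4 kcal/mol reaction energy in electronic energy between the minima at the two ends of the path at M06-2X/def2-TZVP//B3LYP-D3(BJ)/def2-SVP in the gas phase. From the third level I take a 21.3 kcal/mol reaction energy in electronic energy between the minima at the two ends of the path at ωB97M-V/def2-TZVP//B3LYP-D3(BJ)/def2-SVP in the gas phase.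

Now the shifts, in the same order of levels. For the second level, going from B3LYP-D3(BJ)/def2-SVP to M06-2X/def2-TZVP//B3LYP-D3(BJ)/def2-SVP, in electronic energy in the gas phase, raises the barrier, counted from the minimum at the reactant end of the path, by 2.8 kcal/mol. For the third, going from B3LYP-D3(BJ)/def2-SVP to ωB97M-V/def2-TZVP//B3LYP-D3(BJ)/def2-SVP, in electronic energy in the gas phase, lowers the barrier, counted from the minimum at the reactant end of the path, by 1.1 kcal/mol.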